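Which bonds change in the step `Fc1ccccc1[C:8]1=[C:4](Cl)[C:10](=[O:9])[C:5](=[O:3])[O:1]1>>[O+:3]#[C-:5].Fc1ccccc1[C:8](=[O:1])[C:4](Cl)=[C:10]=[O:9]`, and how high is its barrier?

The step drawn here, read from left to right, is a loss of carbon monoxide from a furan-2,3-dione to an alpha-oxoketene.

Two bonds have to break, O1-C5 and C5-C10, and both of them end at C5, the carbon that leaves the ring. No new bond has to be made between atoms that are apart in the reactant: every other change is a change of bond order between neighbours. As drawn, O1-C8 rises to a double bond, C10-C4 rises to a double bond, C5-O3 rises to a triple bond, and C4-C8 drops to a single bond.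

The reactant `[O:3]=[C:5]1[O:1][C:8](c2ccccc2F)=[C:4](Cl)[C:10]1=[O:9]` is a ring of five atoms, which run O1, C5, C10, C4, C8 and back to O1. O1 is the ring oxygen, with single bonds to C5 and C8. C5 carries O3 as a carbonyl oxygen and C10 carries O9 as a carbonyl oxygen, and the single bond C5-C10 joins these two carbonyl carbons. C4 bears a chlorine atom and has its double bond to C8. C8 bears a fluorophenyl group, with the fluorine on the aryl carbon next to the one joined to C8. The ring atoms carry no hydrogen.

The small product `[C-:5]#[O+:3]` is carbon monoxide, made of C5 and O3, with a formal negative charge on C5 and a formal positive charge on O3. What is new in `[O:9]=[C:10]=[C:4](Cl)[C:8](=[O:1])c1ccccc1F` is an open chain: a ketone at C8, whose oxygen is O1, and beside it a ketene unit in which C4, with its chlorine, is doubly bonded to C10, and C10 to O9.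

Geometries from B3LYP-D3(BJ)/def2-SVP; on them electronic energies in the gas phase, barriers from the reactant at its lowest located minimum.

From B3LYP-D3(BJ)/def2-SVP to B3LYP-D3(BJ)/def2-TZVP this step's barrier goes from 32.6 kcal/mol to 29.0 kcal/mol: by -3.6 kcal/mol.

Of its class 219 steps are computed alike: for them that move has a median of -3.4 kcal/mol, and eight of ten lie between -4.3 kcal/mol and -2.9 kcal/mol: this step lies inside that span.

The barrier at B3LYP-D3(BJ)/def2-SVP with the class's median added came within 0.9 kcal/mol of the barrier at B3LYP-D3(BJ)/def2-TZVP in eight of ten or more of these steps: allow for as much on a next step of the class.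

On this step itself 32.6 kcal/mol with the median added gives 29.2 kcal/mol, 0.2 kcal/mol from the 29.0 kcal/mol at B3LYP-D3(BJ)/def2-TZVP: within that allowance.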